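How high is the climb when this four-membered ring opens, and what does the transition state look like?

Let us begin with what the forecaster could see and what it could not. It had the structures, the bonds that change, the level and the medium, and it had none of the calculation's numbers. Put yourself in the same seat and look at the drawing: `N#C[C@H:4]1[C:8](=O)[CH:7]=[C:2]1F>>N#C/[CH:4]=[C:2](/F)[CH:7]=[C:8]=O`.

The step drawn here, read from left to right, is an electrocyclic ring opening of a cyclobutenone to a vinylketene.

Read the left side slowly. The ring holds four carbons: C2, C4, C7 and C8. C8 carries the carbonyl oxygen, C4 carries the cyano group and a hydrogen, C2 carries the fluorine, and C7 carries a hydrogen. C2 and C7 share the ring's double bond. Now read across the arrow. C8-C4 breaks. C8-C7 rises to a double bond, C2-C4 rises to a double bond, and C7-C2 drops to a single bond. The open chain runs C4, C2, C7, C8, with the oxygen still on C8.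

From there the forecaster reasoned toward a barrier. The forecaster reasoned that electron density from the stretching bond would flow toward C4. It expected the cyano group on C4 to spread that density out, and it concluded that the barrier should sit below that of the ring without a cyano group. The forecaster judged that the fluorine on C2 should have a small net effect, perhaps raising the barrier slightly. The forecaster reasoned that forming the ketene would release free energy, and it concluded that the transition state should be early. It expected C8-C4 to be stretched only moderately at that point, with the ring still largely cyclic. It guessed one figure for the barrier and one for that length.

Now the calculation. First the convention: the level is PBE0-D3(BJ)/def2-SVP//B3LYP-D3(BJ)/def2-SVP in the gas phase and the energies are given in free energy (harmonic, 1 M), unless something else is named; a barrier is counted from the reactant at its lowest located minimum. The calculation gives a barrier of 19.2 kcal/mol in free energy (harmonic, 1 M) above the reactant at its lowest located minimum at PBE0-D3(BJ)/def2-SVP//B3LYP-D3(BJ)/def2-SVP in the gas phase. The blind forecast of 23.0 kcal/mol for the barrier in free energy (harmonic, 1 M) above the reactant at its lowest located minimum at PBE0-D3(BJ)/def2-SVP//B3LYP-D3(BJ)/def2-SVP in the gas phase came out 3.8 kcal/mol too high. The whole step comes with a reaction energy of -10.1 kcal/mol in free energy (harmonic, 1 M) between the separate, relaxed molecules of the two sides at PBE0-D3(BJ)/def2-SVP//B3LYP-D3(BJ)/def2-SVP in the gas phase.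

Next comes the breaking bond. The path starts with C8-C4 at 1.61 Å at the reactant end of the path and reaches C8-C4 at 2.16 Å at the transition state. The forecast of 2.08 Å for C8-C4 came out 0.08 Å too short, which counts as a hit.

For the bonds and atoms, the bond orders are of Wiberg's kind, in the IAO basis and the charges are IAO charges, at B3LYP-D3(BJ)/def2-SVP. The carbonyl carbon shows a charge of 0.39 e on C8 at the reactant end of the path, then a charge of 0.45 e on C8 at the transition state. The other end of the breaking bond shows a charge of -0.23 e on C4 at the reactant end of the path, then a charge of -0.32 e on C4 at the transition state. At the transition state the optimised structure has a bond order of 0.37 for C8-C4 and a bond order of 1.28 for C8-C7. The remaining two bonds of the ring stand at a bond order of 1.18 for C2-C4 and a bond order of 1.45 for C7-C2. Along the path the bonds change in one stage. C8-C4 stands at 60% of its change in bond order at the transition state. The blind forecast that the transition state would be early does not hold: this is a central transition state.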